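Visible to the forecaster were the two structures, the bonds that change, the level and the medium; hidden from it was every number of the calculation. The reaction as drawn is `[H]/[N:8]=[CH:7]/C.C=[C:9](C)[N:2](N)[NH2:1]>>C=[C:9](C)[CH:7](C)[NH2:8].[H]/[N:1]=[N:2]\N`. Here partner A is `C=[C:9](C)[N:2](N)[NH2:1]`, which bears N1, N2, H1 and C9, and partner B is `[H]/[N:8]=[CH:7]/C`, which bears C7 and N8. In partner A, C9 carries a methylene group, a methyl group and N2. N2 carries an amino group and N1, and N1 carries H1 and one further hydrogen. In partner B, C7 carries a methyl group and a hydrogen, and it is joined to N8 by a double bond. Two bonds form, C9-C7 and H1-N8, and two break, N2-C9 and N1-H1. N2-N1 rises to a double bond and C7-N8 drops to a single bond. The reacting atoms C9, N2, N1, H1, N8 and C7 form a ring of six atoms at the transition state.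

From this array the forecaster reasoned that a single concerted transfer would carry all of these changes. The forecaster thought that substitution at C9 would suffer from poor overlap, since C9 keeps its double bond to the methylene carbon. That effect was thought to keep the barrier up. The forecaster argued that the amino group on N2 and the lone pair on N1 would push electron density into the new nitrogen-nitrogen double bond. The nitrogen-rich chain should be a good leaving fragment, and partner B should be polar and easily attacked. The forecaster judged that these features would hold the barrier in check. For the geometry, bond making and bond breaking were expected to be balanced. The forecaster pictured C9-C7 as fairly long, since the interaction between its two carbons should be weak. N2-C9 should be stretched beyond a normal single bond. With the changes in balance, the transition state should be central.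

The next question is the height of the step. Energies enter on one convention: barriers are counted from the complex of the two partners; unless something else is named they are given in electronic energy, in the gas phase, at ωB97M-V/def2-TZVP//B3LYP-D3(BJ)/def2-SVP. Keeping the structures of the saddle point and of the minima on both sides as B3LYP-D3(BJ)/def2-SVP gave them, the barrier in electronic energy above the complex of the two partners in the gas phase is 61.7 kcal/mol at B3LYP-D3(BJ)/def2-SVP, 70.9 kcal/mol at M06-2X/def2-TZVP and 72.1 kcal/mol at ωB97M-V/def2-TZVP. The blind forecast of 31.0 kcal/mol for the barrier in electronic energy above the complex of the two partners at ωB97M-V/def2-TZVP//B3LYP-D3(BJ)/def2-SVP in the gas phase came out 41.1 kcal/mol too low. Across the whole step the calculation gives a reaction energy in electronic energy between the minima at the two ends of the path at ωB97M-V/def2-TZVP//B3LYP-D3(BJ)/def2-SVP in the gas phase that comes to -9.7 kcal/mol.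

The cost of reshaping the two molecules offers one view of the climb. The electronic distortion energy of partner A at B3LYP-D3(BJ)/def2-SVP in the gas phase, 73.7 kcal/mol, is larger than that of partner B, 8.4 kcal/mol. Set against this cost stands an electronic interaction energy of -26.1 kcal/mol between the two distorted partners at the transition state at B3LYP-D3(BJ)/def2-SVP in the gas phase. The frontier orbitals come next: the gap from the HOMO of partner A to the LUMO of partner B at B3LYP-D3(BJ)/def2-SVP, 5.5 eV, is smaller than the gap from the HOMO of partner B to the LUMO of partner A at B3LYP-D3(BJ)/def2-SVP, 7.9 eV.

The geometry of the ring is the following question. The optimised saddle point has C9-C7 at 2.18 Å at the transition state. The forecast of 2.15 Å for C9-C7 came out 0.03 Å too short, which counts as a hit. The carbon-nitrogen bond of partner A starts from N2-C9 at 1.39 Å at the reactant end of the path and reaches N2-C9 at 2.19 Å at the transition state. The forecast of 1.95 Å for N2-C9 came out 0.24 Å too short. The migrating hydrogen stands between its two nitrogens with N1-H1 at 1.11 Å and H1-N8 at 1.51 Å.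

Electron populations and bond orders complete the view of the saddle point. The bond orders are of Wiberg's kind, in the IAO basis and the charges are IAO charges, at B3LYP-D3(BJ)/def2-SVP. Between the molecules, partner A has given up 0.06 e of charge at the transition state, and partner B has taken up 0.06 e of charge at the transition state. Along the path the carbon that loses its nitrogen carries 0.10 e on C9 at the reactant end of the path, then -0.08 e on C9 at the transition state. The nitrogen that gives up its hydrogen carries -0.46 e on N1 at the reactant end of the path, then -0.32 e on N1 at the transition state. The two bonds that change order show a bond order of 1.36 for N2-N1 and a bond order of 1.56 for C7-N8. For the heavy-atom bonds that form and break, C9-C7 stands at 36% of its change in bond order, and N2-C9 stands at 67% of its change in bond order. For the hydrogen in transit, N1-H1 stands at 26% of its change in bond order, and H1-N8 stands at 24% of its change in bond order. Over all four, the four forming and breaking bonds have made 38% of their change in bond order on average. The calculation also gives a synchronicity of 0.75 at the transition state. The blind forecast that the transition state would be central does not hold: the saddle point is early.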